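Student: How high is the barrier for splitting `CC(=O)O[CH2:8][CH2:9][O:1][CH:6]=[O:4]` into `C=COC(C)=O` and `O=CO`, and what does the transition state look like?

Tutor: Let us begin where a forecaster began who saw the structures and nothing else. The forecaster pictured the formate oxygen O4 reaching back along the chain to take H8 from C8. It reasoned that the changing bonds would all change within one cyclic arrangement. The forecaster thought the climb would be costly because a flexible chain should have to be brought into a rigid ring. It argued that the carbon-oxygen bond would be given up with only a partial oxygen-hydrogen bond in return. The forecaster assumed that the acetate group on C8 would steady negative character there by induction, and it thought the same pull would work against positive character on C9. The forecaster concluded that these two influences should roughly cancel, so that the barrier would stay near that of a plain ester elimination of this kind. For the geometry, the forecaster expected C9-O1 to be clearly stretched. It expected H8 to sit between C8 and O4 with the new bond to oxygen still long. The forecaster judged that the transition state would be central.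

Now read the drawn structures yourself. In the labelled reaction `CC(=O)O[CH2:8][CH2:9][O:1][CH:6]=[O:4]>>CC(=O)O[CH:8]=[CH2:9].[O:1]=[CH:6][OH:4]`, H8-C8 breaks, C9-O1 breaks and H8-O4 forms. C8-C9 rises to a double bond, which gives the vinyl ester. Inside the formate unit, O1-C6 rises to a double bond and C6-O4 drops to a single bond, so the two oxygens exchange their roles. The reacting atoms form a ring of six atoms at the transition state.

Turn then to the optimised saddle point, starting with the hydrogen on its way across. At the start the calculation has H8-C8 measuring 1.10 Å at the reactant end of the path, and at the saddle point H8-C8 measuring 1.34 Å at the transition state. On the oxygen side the structure has H8-O4 measuring 1.28 Å. The forecast of 1.30 Å for H8-O4 came out 0.02 Å too long, which counts as a hit. The leaving group comes next: the ester linkage begins with C9-O1 measuring 1.44 Å at the reactant end of the path and reaches C9-O1 measuring 1.98 Å at the transition state. On this distance, the forecast of 2.05 Å for C9-O1 came out 0.07 Å too long, which counts as a hit. The four atoms that carry the elimination show an angle H8-C8-C9-O1 of 19° at the transition state.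

What moves along the reaction coordinate at that point? The saddle point has a single imaginary frequency of 1515i cm-1. Within that mode, H8-C8 makes up 50% of the stretching of the three forming and breaking bonds in the imaginary mode, and H8-O4 makes up 49% of the stretching of the three forming and breaking bonds in the imaginary mode.

How far has each bond come? A word on terms: by bond order is meant the Wiberg bond order in the IAO basis, by charge the IAO charge, at B3LYP-D3(BJ)/def2-SVP. In these terms, H8-O4 stands at 48% of its change in bond order at the transition state, H8-C8 stands at 54% of its change in bond order, and C9-O1 stands at 59% of its change in bond order. Over the set, the three forming and breaking bonds have made 53% of their change in bond order on average. The calculation also assigns a synchronicity of 0.95 at the transition state, and the path has a single stage. As to where the saddle point lies along the path, the blind forecast that the transition state would be central holds: the transition state is central.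

The energy is left. For the convention, energies are given in electronic energy at M06-2X/def2-TZVP//B3LYP-D3(BJ)/def2-SVP in the gas phase, unless something else is named, and a barrier is counted from the minimum at the reactant end of the path. The products end of the path lies at a 12.2 kcal/mol reaction energy in electronic energy between the minima at the two ends of the path at M06-2X/def2-TZVP//B3LYP-D3(BJ)/def2-SVP in the gas phase. For the climb itself, on the geometries optimised at B3LYP-D3(BJ)/def2-SVP, the saddle point's and those of the minima on both sides, the barrier in electronic energy above the minimum at the reactant end of the path in the gas phase comes to 50.8 kcal/mol at B3LYP-D3(BJ)/def2-SVP, 61.6 kcal/mol at M06-2X/6-31G(d), 55.6 kcal/mol at ωB97M-V/def2-TZVP, 55.7 kcal/mol at ωB97X-D/def2-TZVP and 58.2 kcal/mol at M06-2X/def2-TZVP. The blind forecast of 49.0 kcal/mol for the barrier in electronic energy above the minimum at the reactant end of the path at M06-2X/def2-TZVP//B3LYP-D3(BJ)/def2-SVP in the gas phase came out 9.2 kcal/mol too low.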